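On seeing `[cH:11]1[cH:3][n:1][n:8][cH:2][n:6]1.C=CC[CH:10]=[CH2:4]>>C=CC[C@@H:10]1[C@H:3]2[CH:11]=[N:6][C@H:2]([N:8]=[N:1]2)[CH2:4]1`, the forecaster reasoned that the six-membered ring should accept electrons from one vinyl group of the open-chain molecule. As drawn, from left to right, this step is a Diels-Alder reaction of an azine with an alkene. Partner A is `[cH:11]1[cH:3][n:1][n:8][cH:2][n:6]1`, which bears N1, C2, C3, N6, N8 and C11, and partner B is `C=CC[CH:10]=[CH2:4]`, which bears C4 and C10. In partner A, C2 stands between N6 and N8, and C3 stands between N1 and C11. In partner B, C4 is the terminal methylene carbon of the reacting vinyl group, and C10 is the carbon of that group that bears the allyl group. The new bonds are C3-C10 and C2-C4. In the drawn product, C2 and C3 are joined through N8 and N1, through N6 and C11, and through C4 and C10. The drawn product has double bonds at N1-N8 and C11-N6, and the C10-C4 double bond has become a single bond.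

The forecaster reasoned that two flanking nitrogen atoms should make C2 the most electron-poor carbon of the ring. It reasoned that C4 should carry the larger share of the occupied orbital. The forecaster judged C10 to be the more substituted end. The forecaster concluded that C2 and C4 should form the better match. The allyl group was thought to act as a weak donor near C10 and to widen the difference between the two ends. The forecaster expected C2-C4 to be the shorter forming bond and expected C3-C10 to be the longer one. The forecaster argued that an unactivated alkene and an unsubstituted ring should offer an orbital gap of moderate benefit. It reasoned that the ring should also have to give up the special stability of its pi system. Both costs should show in the barrier. The forecaster pictured a transition state standing at a central position along the path.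

In the calculation, the path has a single stage. The optimised transition state has C3-C10 at 2.19 Å at the transition state. The forecast of 2.48 Å for C3-C10 proved 0.29 Å too long. The other new bond appears with C2-C4 at 2.09 Å. The forecast of 2.12 Å for C2-C4 proved 0.03 Å too long, which counts as a hit. The product structure has C3-C10 at 1.57 Å at the product end of the path and C2-C4 at 1.55 Å.

The next question is how far the bonding has changed at the saddle point. By bond order is meant the Wiberg bond order in the IAO basis, by charge the IAO charge, at B3LYP-D3(BJ)/def2-SVP. The two new bonds show a C3-C10 bond order of 0.37 at the transition state and a C2-C4 bond order of 0.42. Two further bonds appear with an N1-N8 bond order of 1.63 and a C11-N6 bond order of 1.62. The reacting vinyl group of partner B carries a C10-C4 bond order of 1.47. C3-C10 has covered 39% of the way to its product bond order, and C2-C4 has covered 44% of the way to its product bond order. On average the two forming bonds stand at 41% of their change in bond order. As for the place of the saddle point along the path, the blind forecast that the transition state would be central holds: the saddle point is central.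

The energies of the step remain. Energies are given in electronic energy at ωB97M-V/def2-TZVP//B3LYP-D3(BJ)/def2-SVP in the gas phase and a barrier is counted from the complex of the two partners, unless something else is named. Between the two ends of the path lies a -15.7 kcal/mol reaction energy at ωB97M-V/def2-TZVP//B3LYP-D3(BJ)/def2-SVP in the gas phase, in electronic energy, between the minima at the two ends of the path. For the frontier orbitals of the two partners, the gap from the HOMO of partner B to the LUMO of partner A at B3LYP-D3(BJ)/def2-SVP, 4.7 eV, is smaller than the gap from the HOMO of partner A to the LUMO of partner B at B3LYP-D3(BJ)/def2-SVP, 6.5 eV. In the distorted shapes of the saddle point, the electronic distortion energy of partner A at B3LYP-D3(BJ)/def2-SVP in the gas phase, 23.2 kcal/mol, is larger than that of partner B, 11.0 kcal/mol. The two partners then meet with an electronic interaction energy of -18.7 kcal/mol between the two distorted partners at the transition state at B3LYP-D3(BJ)/def2-SVP in the gas phase. The 23.2 kcal/mol of electronic energy to distort partner A, the 11.0 kcal/mol of electronic energy to distort partner B and the electronic interaction energy of -18.7 kcal/mol between them add up to the barrier of 15.5 kcal/mol in electronic energy above the separated molecules at B3LYP-D3(BJ)/def2-SVP in the gas phase. For the climb from the complex, the computed result is a 23.0 kcal/mol barrier at ωB97M-V/def2-TZVP//B3LYP-D3(BJ)/def2-SVP in the gas phase, in electronic energy, above the complex of the two partners. The blind forecast of 26.0 kcal/mol for the barrier in electronic energy above the complex of the two partners at ωB97M-V/def2-TZVP//B3LYP-D3(BJ)/def2-SVP in the gas phase proved 3.0 kcal/mol too high.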